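Two bonds have to be made in `CS[c:6]1o[cH:5][cH:8][cH:9]1.FC(F)[CH:4]=[O:2]>>CS[C@@:6]12O[C@@H:5]([CH:8]=[CH:9]1)[C@@H:4](C(F)F)[O:2]2`: C5-C4 and C6-O2. No bond is drawn as breaking outright. C5 and C6 are the two ring carbons on either side of the ring oxygen, and C6 carries the methylthio group. In the aldehyde partner, C4 carries the difluoromethyl group and O2 is the carbonyl oxygen. The new links tie C4 to C5 and O2 to C6, and a bicyclic product results. Inside the drawn structures, C4-O2 drops to a single bond, C5-C8 drops to a single bond, C9-C6 drops to a single bond, and C8-C9 rises to a double bond.

The step drawn here, read from left to right, is a hetero-Diels-Alder reaction of a diene with a heterodienophile.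

The saddle point of this step and the minima on both sides were optimised at B3LYP-D3(BJ)/def2-SVP, and every other level here is a single point on those structures. At the saddle point the reacting atoms form a ring of six atoms, and the arrangement is endo, with the difluoromethyl group as the reference group.

Two questions stay open. How far does the barrier differ from one level to another on these structures? And what is the reaction energy at each level?

What follows is electronic energy at B3LYP-D3(BJ)/def2-SVP in the gas phase, with each barrier counted from the separated molecules, wherever nothing else is named.

What does going to M06-2X/def2-TZVP do to the barrier? Set against B3LYP-D3(BJ)/def2-SVP, M06-2X/def2-TZVP//B3LYP-D3(BJ)/def2-SVP raises the barrier, counted from the separated molecules, by 4.3 kcal/mol; both barriers are in electronic energy in the gas phase.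

The next question concerns ωB97X-D/def2-SVP. Set against B3LYP-D3(BJ)/def2-SVP, ωB97X-D/def2-SVP//B3LYP-D3(BJ)/def2-SVP raises the barrier, counted from the separated molecules, by 2.1 kcal/mol; both barriers are in electronic energy in the gas phase.

One level remains. Set against B3LYP-D3(BJ)/def2-SVP, ωB97X-D/def2-TZVP//B3LYP-D3(BJ)/def2-SVP raises the barrier, counted from the separated molecules, by 6.3 kcal/mol; both barriers are in electronic energy in the gas phase.

With the shifts settled, what are the barriers themselves?

Level after level on the same structures (the saddle point and the minima on both sides, from B3LYP-D3(BJ)/def2-SVP), the barrier in electronic energy above the separated molecules in the gas phase reads 9.7 kcal/mol at B3LYP-D3(BJ)/def2-SVP, 14.0 kcal/mol at M06-2X/def2-TZVP, 11.8 kcal/mol at ωB97X-D/def2-SVP and 16.0 kcal/mol at ωB97X-D/def2-TZVP.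

There remains the energy of the whole step, from the separated molecules on the left to the bicyclic product on the right. The level of the geometry itself gives a reaction energy of -1.5 kcal/mol at B3LYP-D3(BJ)/def2-SVP in the gas phase, in electronic energy, between the separate, relaxed molecules of the two sides. The first single point comes to a reaction energy of -3.5 kcal/mol at M06-2X/def2-TZVP//B3LYP-D3(BJ)/def2-SVP in the gas phase, in electronic energy, between the separate, relaxed molecules of the two sides. Next stands a reaction energy of -5.4 kcal/mol at ωB97X-D/def2-SVP//B3LYP-D3(BJ)/def2-SVP in the gas phase, in electronic energy, between the separate, relaxed molecules of the two sides. The remaining level closes the series with a reaction energy of -0.3 kcal/mol at ωB97X-D/def2-TZVP//B3LYP-D3(BJ)/def2-SVP in the gas phase, in electronic energy, between the separate, relaxed molecules of the two sides.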